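The bonds to be made and broken can be read from `COc1ccccc1[C:2]1([C:3](=O)[N:4]=[N+:6]=[N-:7])CC1>>COc1ccccc1[C:2]1([N:4]=[C:3]=O)CC1.[N:6]#[N:7]`: C2-N4 forms, while C2-C3 and N4-N6 break. The step drawn here, read from left to right, is a Curtius rearrangement.

What do these changes do to the molecule as a whole? C2 belongs to a three-membered ring and also carries the aryl ring with its methoxy group. C3 is a carbonyl carbon bonded to N4, the inner end of a chain of three nitrogen atoms: N4, N6 and N7. The three-membered ring stays intact as drawn. C3-N4 rises to a double bond. In `COc1ccccc1[C:2]1([N:4]=[C:3]=O)CC1`, N4 stands on C2, and C3 sits between N4 and oxygen. N6 and N7 leave as `N#N`.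

Three questions stay open. How high is the saddle point between these structures? From which starting point is that height counted? What becomes of the number when the level of theory changes?

The height comes first, and it needs a convention: what follows is electronic energy at ωB97M-V/def2-TZVP on geometries from B3LYP-D3(BJ)/def2-SVP in the gas phase wherever nothing else is named, with each barrier counted from the reactant at its lowest located minimum. On that footing, the calculation finds a barrier of 32.4 kcal/mol in electronic energy above the reactant at its lowest located minimum at ωB97M-V/def2-TZVP//B3LYP-D3(BJ)/def2-SVP in the gas phase.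

Where else can the count start? The path from the saddle point runs down to a minimum of its own at the reactant end. Counted from there, the same saddle point has a barrier of 31.3 kcal/mol in electronic energy above the minimum at the reactant end of the path at ωB97M-V/def2-TZVP//B3LYP-D3(BJ)/def2-SVP in the gas phase.

That leaves the level of theory, with the geometries held fixed. Side by side, on the geometries optimised at B3LYP-D3(BJ)/def2-SVP, the saddle point's and those of the minima on both sides, the barrier in electronic energy above the reactant at its lowest located minimum in the gas phase comes to 39.9 kcal/mol at B3LYP-D3(BJ)/def2-SVP, 34.2 kcal/mol at B3LYP-D3(BJ)/def2-TZVP, 36.1 kcal/mol at M06-2X/def2-TZVP, 36.1 kcal/mol at ωB97X-D/6-311+G(d,p) and 32.4 kcal/mol at ωB97M-V/def2-TZVP.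

What does each change away from the geometry's own level do to the number? Taking the basis set within one functional, in electronic energy in the gas phase, the change from B3LYP-D3(BJ)/def2-SVP to B3LYP-D3(BJ)/def2-TZVP//B3LYP-D3(BJ)/def2-SVP lowers the barrier, counted from the reactant at its lowest located minimum, by 5.7 kcal/mol. Turning to a second functional, in electronic energy in the gas phase, the change from B3LYP-D3(BJ)/def2-SVP to M06-2X/def2-TZVP//B3LYP-D3(BJ)/def2-SVP lowers the barrier, counted from the reactant at its lowest located minimum, by 3.8 kcal/mol. For the third comparison, in electronic energy in the gas phase, the change from B3LYP-D3(BJ)/def2-SVP to ωB97X-D/6-311+G(d,p)//B3LYP-D3(BJ)/def2-SVP lowers the barrier, counted from the reactant at its lowest located minimum, by 3.8 kcal/mol.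

Where does the step lead once N6 and N7 have gone?

The path ends with a reaction energy in electronic energy between the minima at the two ends of the path at B3LYP-D3(BJ)/def2-SVP in the gas phase that comes to -45.9 kcal/mol.

The step has a reaction energy in electronic energy between the minima at the two ends of the path at ωB97M-V/def2-TZVP//B3LYP-D3(BJ)/def2-SVP in the gas phase that comes to -53.6 kcal/mol.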